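In `C1=[N:2][C@H:9]2C[C@H:3]2O1>>C1=[N+:2]=[C-:9]C[CH2:3]O1`, C3 carries a ring oxygen and C9 carries the imine nitrogen N2. In this step, as in every member of its class, a carbon-hydrogen bond forms, a carbon-carbon bond breaks, a carbon-hydrogen bond breaks and a carbon-nitrogen single bond becomes a double bond; the members are steps that start from one molecule, all from two public data sets and recomputed here. In the steps of one class the same bonds change and the same ones share an atom; the members have at most 10 non-hydrogen atoms.

The reactant consists of two rings that share the C3-C9 bond: a five-membered ring running through N2, C9, C3, the oxygen and the imine carbon, and a three-membered ring closed by one methylene carbon bonded to both C3 and C9. The imine carbon bears one hydrogen, stands between N2 and the oxygen, and has its double bond to N2. C3 and C9 each bear one hydrogen, and the one on C9 is H9. In the step, H9 passes from C9 to C3: C9-H9 breaks and C3-H9 forms. C3-C9 breaks in the same step, and N2-C9 rises to a double bond. The product is a six-membered ring in which N2 has double bonds to both its carbon neighbours and carries a formal positive charge. C9 has no hydrogen left and carries a formal negative charge, while C3 is now a methylene carbon bearing the former H9 and its original hydrogen.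

Both barriers are electronic energies in the gas phase, counted from the minimum at the reactant end of the path, on geometries from B3LYP-D3(BJ)/def2-SVP. Between B3LYP/def2-SVP and B3LYP-D3(BJ)/def2-SVP this step's barrier moves by -0.5 kcal/mol: from 67.8 kcal/mol to 67.3 kcal/mol. Its class, 94 steps computed alike, has a median of 0.0 kcal/mol for that change, with eight of ten from -0.5 kcal/mol to +0.4 kcal/mol: this step lies at the lower edge of that span. The class's median move is small, 0.0 kcal/mol, so it is the allowance that counts; what carries over to a next step computed alike is the barrier at B3LYP/def2-SVP plus the class's median, with an allowance of 0.5 kcal/mol, as an estimate of the barrier at B3LYP-D3(BJ)/def2-SVP: of the steps counted, eight of ten or more bear that out. Taken as it is, this step's barrier at B3LYP/def2-SVP misses the one at B3LYP-D3(BJ)/def2-SVP by 0.5 kcal/mol; with the median added it reads 67.8 kcal/mol and misses by 0.5 kcal/mol: within the allowance. This step belongs to the 94 steps counted.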